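`CO[c:4]1o[cH:3][cH:6][cH:8]1.O=C[C:1](Cl)=[CH2:2]`

Student: My notes give several different values for the barrier of this one cycloaddition; which of them is the barrier?

All of them belong to the same saddle point, and we can sort them. Start with the ring in which the bonds change. The reacting atoms C4, C8, C6, C3, C1 and C2 form a ring of six atoms at the transition state, which is endo and has the aldehyde's carbonyl group s-cis to the reacting double bond beside it. The furan `CO[c:4]1o[cH:3][cH:6][cH:8]1` brings C4, C8, C6 and C3, and C4 carries the methoxy group. The alkene `O=C[C:1](Cl)=[CH2:2]` brings C1, which bears the chlorine and the aldehyde group, and the methylene end C2. C4-C2 forms and C3-C1 forms. C4-C8 drops to a single bond, C6-C3 drops to a single bond, C2-C1 drops to a single bond, and C8-C6 rises to a double bond. The result is the bicycle `CO[C@]12C=C[C@H](O1)[C@@](Cl)(C=O)C2`.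

How high is the climb to that saddle point? Which kind of energy is meant, and from where is it counted? A convention has to come before any value: what follows is electronic energy at ωB97M-V/def2-TZVP on geometries from B3LYP-D3(BJ)/def2-SVP in the gas phase wherever nothing else is named, with each barrier counted from the separated molecules.

Within that convention the calculation finds a 16.1 kcal/mol barrier in electronic energy above the separated molecules at ωB97M-V/def2-TZVP//B3LYP-D3(BJ)/def2-SVP in the gas phase. Now walk through the kinds of energy one by one. With the vibrations at rest included, we have a 17.1 kcal/mol barrier in electronic energy with zero-point energy above the separated molecules at ωB97M-V/def2-TZVP//B3LYP-D3(BJ)/def2-SVP in the gas phase. The thermal step comes next, and going from electronic energy to enthalpy at B3LYP-D3(BJ)/def2-SVP in the gas phase moves the barrier, counted from the separated molecules, by 0.5 kcal/mol, which counts as about the same. The free energy of activation is the difference in free energy between the transition state and the chosen starting point, and it is the quantity that enters a rate expression. For that step, going from electronic energy to free energy (harmonic, 1 atm) at B3LYP-D3(BJ)/def2-SVP in the gas phase raises the barrier, counted from the separated molecules, by 14.5 kcal/mol. At the standard state of the gas the computed value is a 30.5 kcal/mol barrier in free energy (harmonic, 1 atm) above the separated molecules at ωB97M-V/def2-TZVP//B3LYP-D3(BJ)/def2-SVP in the gas phase. Treating the soft vibrations in another way yields a 30.9 kcal/mol barrier in free energy (low modes after Grimme, 1 atm) above the separated molecules at ωB97M-V/def2-TZVP//B3LYP-D3(BJ)/def2-SVP in the gas phase. Changing the standard state of the harmonic value leaves us with a 28.6 kcal/mol barrier in free energy (harmonic, 1 M) above the separated molecules at ωB97M-V/def2-TZVP//B3LYP-D3(BJ)/def2-SVP in the gas phase.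

The second question was the starting point of the count. What does the climb come to when it is taken from another zero? The optimised structures yield a 20.4 kcal/mol barrier in electronic energy above the complex of the two partners at ωB97M-V/def2-TZVP//B3LYP-D3(BJ)/def2-SVP in the gas phase. In free energy the same zero gives a 23.1 kcal/mol barrier in free energy (harmonic, 1 M) above the complex of the two partners at ωB97M-V/def2-TZVP//B3LYP-D3(BJ)/def2-SVP in the gas phase. How far apart do the two zeros lie on the level of the geometries themselves? There, counted from the complex of the two partners the barrier in electronic energy at B3LYP-D3(BJ)/def2-SVP in the gas phase is 7.8 kcal/mol higher than counted from the separated molecules. One caution: in a basis of this size each partner borrows the other's basis functions once the two are close, which lowers the complex and the transition state by a few kcal/mol against the separated molecules (basis-set superposition).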